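`C[C@@H:5]1[CH2:8][c:4]2[cH:3][cH:1][cH:10][cH:2][c:6]21`

A methyl group and one hydrogen sit on C5 in the reaction as drawn, `C[C@@H:5]1[CH2:8][c:4]2[cH:3][cH:1][cH:10][cH:2][c:6]21>>C/[CH:5]=[c:6]1/[c:4](=[CH2:8])[cH:3][cH:1][cH:10][cH:2]1`, and two hydrogens sit on its neighbour C8. In the reactant, C5 and C8 are the two saturated carbons of a four-membered ring. The other two members of that ring, C4 and C6, are shared with a benzene ring, whose remaining four carbons, C3, C1, C10 and C2, each carry one hydrogen. C5 is bonded to C6, C8 is bonded to C4, and C5 is the one stereocentre of the molecule. The methyl group is the only substituent, and every heavy atom is carbon. The step drawn here, read from left to right, is an electrocyclic ring opening of a cyclobutene.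

The bond that is lost joins the two saturated carbons: C5-C8 breaks, and the four-membered ring opens. No new bond forms between atoms that were apart in the reactant. Each of the two separated carbons stays attached to the six-membered ring, and C5-C6 and C4-C8 each rise to a double bond. Between the two shared ring carbons, C4-C6 drops to a single bond. Within the six-membered ring, C4-C3 also drops to a single bond, while C3-C1 and C10-C2 each rise to a double bond. All six carbons of that ring stay in it, and no hydrogen shifts from one carbon to another. New in the product are two exocyclic double bonds on neighbouring ring carbons: C8 is now a methylene end, and C5 bears the methyl group and one hydrogen, with the methyl group trans to C4 across its double bond.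

On geometries from B3LYP-D3(BJ)/def2-SVP throughout: electronic energies in the gas phase, with barriers from the reactant at its lowest located minimum. Between B3LYP-D3(BJ)/def2-SVP and B3LYP-D3(BJ)/def2-TZVP this step's barrier moves by -2.8 kcal/mol: from 39.7 kcal/mol to 36.9 kcal/mol. Of its class 208 steps are computed alike: for them that move has a median of -2.1 kcal/mol, and eight of ten lie between -2.4 kcal/mol and -1.6 kcal/mol: this step lies under the lower end of that span. A next step of this class computed alike: its barrier at B3LYP-D3(BJ)/def2-SVP plus the class's median, give or take 0.5 kcal/mol, is what to expect at B3LYP-D3(BJ)/def2-TZVP: it held in eight of ten or more of these steps. Held against this step: the sum, 37.6 kcal/mol, lies 0.7 kcal/mol from the barrier at B3LYP-D3(BJ)/def2-TZVP, 36.9 kcal/mol: outside the allowance.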